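Both reactions start from the same aldehyde, `Fc1cccc(C[CH:3]=[O:1])c1`, and differ in the diene. The trifluoromethyl member uses `FC(F)(F)/[CH:2]=[CH:5]/[CH:9]=[CH2:6]`, and the methyl member uses `C/[CH:2]=[CH:5]/[CH:9]=[CH2:6]`. The whole change for the trifluoromethyl member is `FC(F)(F)/[CH:2]=[CH:5]/[CH:9]=[CH2:6].Fc1cccc(C[CH:3]=[O:1])c1>>Fc1cccc(C[C@@H:3]2[CH2:6][CH:9]=[CH:5][C@@H:2](C(F)(F)F)[O:1]2)c1`. The varied group stands on C2, a diene end that takes on a new bond to O1: C2-O1 forms. At the other diene end stands a bare methylene carbon, C6, and C6-C3 forms there. C3 is the carbonyl carbon, and it carries the arylmethyl group. Between the two diene ends, C5 and C9 bear no group in either member.

What should the group on C2 do to the barrier? The forecaster reasoned that positive character would gather on C2 in the transition state. It thought a methyl group would stabilise that charge. It expected a trifluoromethyl group to pull on C2 and destabilise it. The forecaster concluded that the methyl member would have the lower barrier and that the gap should lie clearly beyond noise.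

Energies are given in electronic energy at ωB97M-V/def2-TZVP//B3LYP-D3(BJ)/def2-SVP in the gas phase and a barrier is counted from the separated molecules, unless something else is named. On the direction of the effect, the blind forecast that the methyl member would have the lower barrier holds: the barrier in electronic energy above the separated molecules at ωB97M-V/def2-TZVP//B3LYP-D3(BJ)/def2-SVP in the gas phase for the trifluoromethyl member, 25.7 kcal/mol, is higher than that for the methyl member, 21.2 kcal/mol. The blind forecast of 3.0 kcal/mol for the gap by which the methyl member would lie below the other, both barriers taken in electronic energy above the separated molecules at ωB97M-V/def2-TZVP//B3LYP-D3(BJ)/def2-SVP in the gas phase, came out 1.5 kcal/mol too small, which counts as a hit. From one member to the other, the barrier in electronic energy above the separated molecules at ωB97M-V/def2-TZVP//B3LYP-D3(BJ)/def2-SVP in the gas phase of the trifluoromethyl member lies 4.5 kcal/mol above that of the methyl member.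

What do the two transition states look like? In both members the reacting atoms form a ring of six atoms, on the exo path. By bond order is meant the Wiberg bond order in the IAO basis, by charge the IAO charge, at B3LYP-D3(BJ)/def2-SVP. The varied group stands on C2. The atoms to look at are the two ends of C2-O1. The charge on C2 at the transition state of the methyl member, 0.04 e, is more positive than that at the transition state of the trifluoromethyl member, -0.04 e. The other end of that bond shows a difference as well: the charge on O1 at the transition state of the methyl member, -0.47 e, is more negative than that at the transition state of the trifluoromethyl member, -0.44 e.

For the progress of both forming bonds and for the ends of C6-C3, the two members are about the same in the share of its change in bond order that C6-C3 has made, the share of its change in bond order that C2-O1 has made, the charge on C6 and the charge on C3, all at the transition state.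

Where on the path does the saddle point sit? The transition state is central in both members.

Where does the step end? The reaction energy in electronic energy between the separate, relaxed molecules of the two sides at ωB97M-V/def2-TZVP//B3LYP-D3(BJ)/def2-SVP in the gas phase for the methyl member, -29.1 kcal/mol, and that for the trifluoromethyl member, -29.1 kcal/mol, are about the same.

One further comparison sets the two barriers side by side at the level used for the geometries: the barrier in electronic energy above the separated molecules at B3LYP-D3(BJ)/def2-SVP in the gas phase for the methyl member, 15.3 kcal/mol, is lower than that for the trifluoromethyl member, 18.9 kcal/mol.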